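The forecaster could see the drawn structures, the list of bonds that change, the level, the medium and what was asked. It could see no number from the calculation: no energy, no distance, no bond order.

The reactant is `COC(=O)C[C@H:5](C)[C:7](=O)[CH:3]=[N+:9]=[N-:4]`. C7 carries the carbonyl oxygen and stands between C5 and C3. C3 carries one hydrogen and the diazo group, with N9 bonded to it and N4 at the end of the chain. C5 is a stereogenic carbon bearing a methyl group and a methylene that carries the ester group. On the other side of the arrow stand `COC(=O)C[C@H:5](C)[CH:3]=[C:7]=O` and `[N:9]#[N:4]`. C5-C3 forms, while C5-C7 and C3-N9 break. C7-C3 rises to a double bond, the oxygen stays on C7, and the two nitrogens leave as dinitrogen.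

The step drawn here, read from left to right, is a Wolff rearrangement.

How high should the climb be? The forecaster reasoned that conjugation with the carbonyl would stabilise the diazo carbon, so that loosening the carbon-nitrogen bond should cost energy. It reasoned that the secondary migrating carbon should move reasonably well, and that the ester group one bond further away should neither help nor hinder strongly. It expected a barrier of the kind typical for a thermal loss of dinitrogen with no strong assistance from the migrating group.

What should the changing bonds look like at the saddle point? The forecaster pictured C3-N9 stretched there, with the nitrogen pair already close to a free molecule in its bonding. The migration was expected to trail: C5-C3 should have closed only partway across the carbonyl carbon, and C5-C7 should have only begun to lengthen.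

And the transition state as a whole? The forecaster concluded that it would be central, midway between reactant and product over both motions.

Now to the calculation, beginning with the energy of the step. Barriers are counted from the reactant at its lowest located minimum; unless something else is named they are given in electronic energy, in the gas phase, at M06-2X/def2-TZVP//B3LYP-D3(BJ)/def2-SVP. For the two ends of the step the calculation has a reaction energy in electronic energy between the separate, relaxed molecules of the two sides at M06-2X/def2-TZVP//B3LYP-D3(BJ)/def2-SVP in the gas phase that comes to -30.3 kcal/mol.

Does the surrounding medium move the climb? Going from the gas phase to the SMD (solvation model based on density) continuum model of acetonitrile at B3LYP-D3(BJ)/def2-SVP, in electronic energy, moves the barrier, counted from the reactant at its lowest located minimum, by 0.7 kcal/mol, which counts as about the same. Likewise, going from the gas phase to the SMD (solvation model based on density) continuum model of toluene at B3LYP-D3(BJ)/def2-SVP, in electronic energy, moves the barrier, counted from the reactant at its lowest located minimum, by 0.3 kcal/mol, which counts as about the same.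

How high is the barrier itself? The barrier in electronic energy above the reactant at its lowest located minimum in the gas phase, always with the saddle point and the minima on both sides as optimised at B3LYP-D3(BJ)/def2-SVP, comes to 44.5 kcal/mol at B3LYP-D3(BJ)/def2-SVP, 41.4 kcal/mol at B3LYP-D3(BJ)/6-31G(d), 49.4 kcal/mol at PBE0-D3(BJ)/def2-SVP, 41.5 kcal/mol at ωB97X-D/def2-TZVP and 40.2 kcal/mol at M06-2X/def2-TZVP. The blind forecast of 27.0 kcal/mol for the barrier in electronic energy above the reactant at its lowest located minimum at M06-2X/def2-TZVP//B3LYP-D3(BJ)/def2-SVP in the gas phase came out 13.2 kcal/mol too low.

Next comes the new bond between the migrating carbon and the former diazo carbon. The optimised structures have a C5-C3 distance of 1.52 Å at the product end of the path and a C5-C3 distance of 2.23 Å at the transition state. The forecast of 2.20 Å for C5-C3 came out 0.03 Å too short, which counts as a hit.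

What of the bond to the departing nitrogen? The computed path runs from a C3-N9 distance of 1.31 Å at the reactant end of the path to a C3-N9 distance of 2.10 Å at the transition state. The forecast of 1.90 Å for C3-N9 came out 0.20 Å too short.

The bond that C5 gives up remains to be settled. Here the calculation finds a C5-C7 distance of 1.54 Å at the reactant end of the path and a C5-C7 distance of 1.62 Å at the transition state.

How do the bonds stand in terms of order? The charges are IAO charges and the bond orders are of Wiberg's kind, in the IAO basis, at B3LYP-D3(BJ)/def2-SVP. The transition state carries C7-C3 with a bond order of 1.42 at the transition state and N9-N4 with a bond order of 2.90. Of the two bonds that break, the bond order of C3-N9 at the transition state, 0.26, is smaller than that of C5-C7, 0.76.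

Where does the charge sit on the atoms around the breaking bond? N9 carries 0.26 e on N9 at the reactant end of the path and 0.03 e on N9 at the transition state. Its neighbour C3 carries -0.29 e on C3 at the reactant end of the path and -0.24 e on C3 at the transition state.

How far has each bond come at the saddle point? C3-N9 has made 81% of its change in bond order. C5-C3 has made 18% of its change in bond order, and C5-C7 has made 20% of its change in bond order. Along the path C3-N9 changes before C5-C3, and along the path C3-N9 changes before C5-C7. Along the path the bonds change in one stage. On average the three forming and breaking bonds stand at 39% of their change in bond order at the transition state. The blind forecast that the transition state would be central does not hold: the saddle point is early.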